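The reaction under discussion is `C1COC(/[CH:5]=[S+:8]/[O-:2])O1.CC(=O)[C:4]#[CH:6]>>CC(=O)[C:4]1=[CH:6][O:2][S:8][C@H:5]1C1OCCO1`. The step drawn here, read from left to right, is a 1,3-dipolar cycloaddition of a sulfine (a thiocarbonyl oxide) to an alkyne. Two bonds have to be made, C5-C4 and O2-C6, and no atom or group leaves either molecule. In the same step C5-S8 drops to a single bond, and C4-C6, the triple bond of the alkyne, drops to a double bond. The link between S8 and O2 is drawn as a single bond on both sides of the arrow.

The sulfine `[O-:2]/[S+:8]=[CH:5]/C1OCCO1` presents a chain of three atoms, C5, S8 and O2, with the formal positive charge on S8 and the formal negative charge on O2. C5 is the carbon end of this chain. It carries one hydrogen and is joined to the acetal carbon of a saturated five-membered ring, which also holds two oxygen atoms and two methylene groups. That ring has no bond among those that change. The alkyne `[CH:6]#[C:4]C(C)=O` offers two reacting carbons. C6 is the terminal carbon and carries one hydrogen. C4 is the internal carbon and carries an acetyl group. As drawn, the carbon end of the sulfine joins the acetyl-bearing alkyne carbon, and the oxygen end joins the terminal alkyne carbon. At the saddle point the reacting atoms C5, S8, O2, C6 and C4 form a ring of five atoms.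

The product `CC(=O)[C:4]1=[CH:6][O:2][S:8][C@H:5]1C1OCCO1` has a new five-membered ring, closed by C5-C4 and O2-C6. C4 and C6 are the doubly bonded pair in this ring, with the acetyl group on C4 and the hydrogen on C6. O2 bridges S8 and C6, S8 has lost its formal charge, and C5 is a stereocentre bearing hydrogen, S8, C4 and the acetal carbon.

In this class two molecules meet at the saddle point; level, geometries and harmonic frequencies: B3LYP-D3(BJ)/def2-SVP; ideal gases, 298.15 K, 1 atm each; barriers count from the separated molecules. From electronic to Gibbs free energy a barrier adds three changes: zero-point energy, thermal enthalpy, and entropy times minus the temperature. 4.5 kcal/mol in electronic energy, 18.6 kcal/mol in free energy: a correction of +14.1 kcal/mol. By itself the entropy term is +13.4 kcal/mol: two molecules that moved freely are one unit at the saddle point, and that motion is now vibration. Four in five of 615 counted reactions of the class show a correction from +12.6 kcal/mol to +15.3 kcal/mol, median +13.8 kcal/mol; here it lies inside that range. A margin of 1.5 kcal/mol around the electronic barrier plus 13.8 kcal/mol took in at least four in five of these reactions: keep it for a further reaction. 4.5 kcal/mol plus 13.8 kcal/mol makes 18.3 kcal/mol; computed: 18.6 kcal/mol; the gap, 0.3 kcal/mol, lies inside the margin. The def2-SVP basis is too small for the bonds of oxidised sulfur. B3LYP-D3(BJ)/def2-SVP puts this step's electronic barrier too low: on the same geometries ωB97M-V/def2-TZVP gives 16.1 kcal/mol.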